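`Br[C:9]#[N+:4][O-:5].C1CC[C:2](=[S:3])CC1`

The five atoms C9, N4, O5, C2 and S3 form the ring in which the bonds change in `Br[C:9]#[N+:4][O-:5].C1CC[C:2](=[S:3])CC1>>Br[C:9]1=[N:4][O:5][C:2]2(CCCCC2)[S:3]1`. As drawn, from left to right, this step is a 1,3-dipolar cycloaddition of a nitrile oxide to a thiocarbonyl group. The reactant `[O-:5][N+:4]#[C:9]Br` bears bromine on C9, and C9 is triple-bonded to N4; N4 carries a formal positive charge and O5 a formal negative charge. The reactant `[S:3]=[C:2]1CCCCC1` contains a six-membered carbon ring, and C2, a member of that ring, holds S3 through a double bond. Two bonds form, C9-S3 and O5-C2. S3-C2 drops to a single bond, and C9-N4, drawn triple in the reactant, is drawn double in the product `Br[C:9]1=[N:4][O:5][C:2]2(CCCCC2)[S:3]1`. The new five-membered ring and the six-membered ring share C2. How high is the saddle point between the separated molecules and this product? What number does that barrier take as one kind of energy gives way to the next?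

Energies are given in electronic energy at ωB97M-V/def2-TZVP//B3LYP-D3(BJ)/def2-SVP in the gas phase, unless something else is named, and a barrier is counted from the separated molecules. Starting from the bare electronic energy, the calculation finds a barrier in electronic energy above the separated molecules at ωB97M-V/def2-TZVP//B3LYP-D3(BJ)/def2-SVP in the gas phase that comes to 2.9 kcal/mol. Zero-point energy comes in next, with a barrier in electronic energy with zero-point energy above the separated molecules at ωB97M-V/def2-TZVP//B3LYP-D3(BJ)/def2-SVP in the gas phase that comes to 3.3 kcal/mol. Going from electronic energy to electronic energy with zero-point energy at B3LYP-D3(BJ)/def2-SVP in the gas phase moves the barrier, counted from the separated molecules, by 0.4 kcal/mol, which counts as about the same. The enthalpy of activation is the heat content of the saddle point minus that of the separated molecules at constant pressure, with vibrational and thermal energy included. For this step, the enthalpy entry is a barrier in enthalpy above the separated molecules at ωB97M-V/def2-TZVP//B3LYP-D3(BJ)/def2-SVP in the gas phase that comes to 2.8 kcal/mol. Free energy brings a barrier in free energy (harmonic, 1 atm) above the separated molecules at ωB97M-V/def2-TZVP//B3LYP-D3(BJ)/def2-SVP in the gas phase that comes to 14.7 kcal/mol. Going from electronic energy to free energy (harmonic, 1 atm) at B3LYP-D3(BJ)/def2-SVP in the gas phase raises the barrier, counted from the separated molecules, by 11.8 kcal/mol. The treatment of low modes comes next, with a barrier in free energy (low modes after Grimme, 1 atm) above the separated molecules at ωB97M-V/def2-TZVP//B3LYP-D3(BJ)/def2-SVP in the gas phase that comes to 15.1 kcal/mol. Changing the standard state gives a barrier in free energy (harmonic, 1 M) above the separated molecules at ωB97M-V/def2-TZVP//B3LYP-D3(BJ)/def2-SVP in the gas phase that comes to 12.8 kcal/mol. The counterpart for the low-mode treatment is a barrier in free energy (low modes after Grimme, 1 M) above the separated molecules at ωB97M-V/def2-TZVP//B3LYP-D3(BJ)/def2-SVP in the gas phase that comes to 13.2 kcal/mol.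

The step ends in a reaction energy in electronic energy between the minima at the two ends of the path at ωB97M-V/def2-TZVP//B3LYP-D3(BJ)/def2-SVP in the gas phase that comes to -49.9 kcal/mol. The geometry method gives a reaction energy in electronic energy between the minima at the two ends of the path at B3LYP-D3(BJ)/def2-SVP in the gas phase that comes to -40.0 kcal/mol.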